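Two sigma bonds trade places in `C1CC1[C@@H:3]([CH2:5][CH:6]=[CH2:1])[CH:9]=[CH2:4]>>C1CC1/[CH:3]=[CH:9]\[CH2:4][CH2:1][CH:6]=[CH2:5]`. C1-C4 forms between the two terminal methylene carbons, and C5-C3 breaks at the carbon that bears the cyclopropyl ring. Around them, C6-C5 rises to a double bond and C3-C9 rises to a double bond, while C1-C6 drops to a single bond and C9-C4 drops to a single bond. The six reacting atoms make up a ring of six at the transition state, in its boat shape.

How high is this saddle point, and what does that number depend on? A convention comes first: energies are given in electronic energy at ωB97M-V/def2-TZVP//B3LYP-D3(BJ)/def2-SVP in the gas phase, unless something else is named, and a barrier is counted from the reactant at its lowest located minimum. On these terms the calculation gives a 47.4 kcal/mol barrier in electronic energy above the reactant at its lowest located minimum at ωB97M-V/def2-TZVP//B3LYP-D3(BJ)/def2-SVP in the gas phase.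

What does the vibrational ground state change? According to the calculation, going from electronic energy to electronic energy with zero-point energy lowers the barrier, counted from the reactant at its lowest located minimum, by 1.4 kcal/mol.

And the thermal terms? Here going from electronic energy to enthalpy lowers the barrier, counted from the reactant at its lowest located minimum, by 1.8 kcal/mol.

What happens once entropy enters? The calculation finds that going from electronic energy to free energy (harmonic, 1 atm) moves the barrier, counted from the reactant at its lowest located minimum, by 0.5 kcal/mol, which counts as about the same.

Soft vibrations are awkward for a purely harmonic entropy. In the treatment after Grimme, each vibration's entropy is placed between that of a harmonic oscillator and that of a free rotor, closer to the rotor the softer the vibration is, while zero-point energy and enthalpy stay harmonic. With it the calculation gives a 46.7 kcal/mol barrier in free energy (low modes after Grimme, 1 atm) above the reactant at its lowest located minimum at ωB97M-V/def2-TZVP//B3LYP-D3(BJ)/def2-SVP in the gas phase.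

Does the standard state matter for a step with one molecule on each side? The calculation gives a 46.7 kcal/mol barrier in free energy (low modes after Grimme, 1 M) above the reactant at its lowest located minimum at ωB97M-V/def2-TZVP//B3LYP-D3(BJ)/def2-SVP in the gas phase.

What do other levels make of the same geometry? Side by side, the same saddle point gives a barrier in electronic energy above the reactant at its lowest located minimum in the gas phase of 39.4 kcal/mol at B3LYP-D3(BJ)/def2-SVP, 41.4 kcal/mol at B3LYP/6-31G(d), 41.5 kcal/mol at PBE0-D3(BJ)/def2-TZVP and 47.4 kcal/mol at ωB97M-V/def2-TZVP. Against the level of the geometry itself, going from B3LYP-D3(BJ)/def2-SVP to B3LYP/6-31G(d)//B3LYP-D3(BJ)/def2-SVP, in electronic energy in the gas phase, raises the barrier by 2.0 kcal/mol. Likewise, going from B3LYP-D3(BJ)/def2-SVP to PBE0-D3(BJ)/def2-TZVP//B3LYP-D3(BJ)/def2-SVP, in electronic energy in the gas phase, raises the barrier by 2.1 kcal/mol.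

What does a surrounding medium do to the barrier? For toluene, going from the gas phase to a conductor-like polarizable continuum model of toluene at B3LYP-D3(BJ)/def2-SVP, in electronic energy, moves the barrier by 0.1 kcal/mol, which counts as about the same, and going from the gas phase to the SMD (solvation model based on density) continuum model of toluene at B3LYP-D3(BJ)/def2-SVP, in electronic energy, moves the barrier by 0.5 kcal/mol, which counts as about the same. For acetonitrile, going from the gas phase to a conductor-like polarizable continuum model of acetonitrile at B3LYP-D3(BJ)/def2-SVP, in electronic energy, moves the barrier by 0.3 kcal/mol, which counts as about the same, and going from the gas phase to the SMD (solvation model based on density) continuum model of acetonitrile at B3LYP-D3(BJ)/def2-SVP, in electronic energy, moves the barrier by 0.7 kcal/mol, which counts as about the same.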